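`CC1=N[C@H](C)[N@@+:3]2(C)[CH-:5][C@@H:6]12`

A: Three atoms, N3, C5 and C6, make up the ring of reacting atoms at the saddle point of `CC1=N[C@H](C)[N@@+:3]2(C)[CH-:5][C@@H:6]12>>CC1=NC(C)[N:3](C)[CH:5]=[CH:6]1`.

B: Read it off the drawing for me. What is bonded to what on the left?

A: N3 carries a methyl group and the positive charge, and it is bonded to C5, to C6 and to the ring carbon that bears another methyl group. C5 is a carbon with one hydrogen and the negative charge. C6 links N3 and C5 to the carbon of the carbon-nitrogen double bond.

B: And on the right?

A: N3-C6 breaks, and C5-C6 rises to a double bond. The formal charges on N3 and C5 are gone. The five-membered ring on the left becomes a six-membered ring on the right, with C5 as its new member.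

B: Where do the geometries come from?

A: The saddle point and the minima on both sides were optimised at B3LYP-D3(BJ)/def2-SVP in gas phase. Every other level is a single point on those geometries.

B: Then two questions. How high is the barrier at the level of the geometry? And what do the other levels make of this saddle point?

A: For the energies, unless something else is named, an energy here is an electronic energy at B3LYP-D3(BJ)/def2-SVP in the gas phase, and a barrier is counted from the minimum at the reactant end of the path. Here the calculation finds a 15.9 kcal/mol barrier in electronic energy above the minimum at the reactant end of the path at B3LYP-D3(BJ)/def2-SVP in the gas phase.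

B: And with the dispersion term left off?

A: On those geometries there is a 15.7 kcal/mol barrier in electronic energy above the minimum at the reactant end of the path at B3LYP/def2-SVP//B3LYP-D3(BJ)/def2-SVP in the gas phase.

B: The next level along?

A: Next comes a 22.1 kcal/mol barrier in electronic energy above the minimum at the reactant end of the path at M06-2X/def2-TZVP//B3LYP-D3(BJ)/def2-SVP in the gas phase.

B: And the last one?

A: On the same geometries, the last entry is a 20.4 kcal/mol barrier in electronic energy above the minimum at the reactant end of the path at ωB97M-V/def2-TZVP//B3LYP-D3(BJ)/def2-SVP in the gas phase.

B: What about the two ends of the path?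

A: The step comes out with a -72.2 kcal/mol reaction energy in electronic energy between the minima at the two ends of the path at B3LYP-D3(BJ)/def2-SVP in the gas phase, and beside it stands a -72.8 kcal/mol reaction energy in electronic energy between the minima at the two ends of the path at B3LYP/def2-SVP//B3LYP-D3(BJ)/def2-SVP in the gas phase. Then there are a -64.9 kcal/mol reaction energy in electronic energy between the minima at the two ends of the path at M06-2X/def2-TZVP//B3LYP-D3(BJ)/def2-SVP in the gas phase and a -65.0 kcal/mol reaction energy in electronic energy between the minima at the two ends of the path at ωB97M-V/def2-TZVP//B3LYP-D3(BJ)/def2-SVP in the gas phase.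

B: Now set the barriers against the geometry's own level. What does the dispersion term do?

A: At B3LYP-D3(BJ)/def2-SVP, in electronic energy, the D3(BJ) dispersion term moves the barrier, counted from the minimum at the reactant end of the path, by 0.2 kcal/mol, which counts as about the same.

B: And the next level?

A: Going from B3LYP-D3(BJ)/def2-SVP to M06-2X/def2-TZVP//B3LYP-D3(BJ)/def2-SVP, in electronic energy in the gas phase, raises the barrier, counted from the minimum at the reactant end of the path, by 6.1 kcal/mol.

B: The last?

A: Going from B3LYP-D3(BJ)/def2-SVP to ωB97M-V/def2-TZVP//B3LYP-D3(BJ)/def2-SVP, in electronic energy in the gas phase, raises the barrier, counted from the minimum at the reactant end of the path, by 4.4 kcal/mol.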